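At the reactant end of the path, before any bond has started to change, stand two separate molecules, and the step as drawn runs `CC(=O)[N-:1][N+:2](C)=[CH2:8].CC(=O)O[CH:6]=[CH2:4]>>CC(=O)O[C@@H:6]1[N:1](C(C)=O)[N:2](C)[CH2:8][CH2:4]1`. The step drawn here, read from left to right, is a 1,3-dipolar cycloaddition of an azomethine imine to an alkene.

What does the left-hand molecule bear? Its reacting chain runs from the terminal methylene carbon C8 through N2 to N1. C8 and N2 are joined by a double bond, and C8 carries two hydrogens and no other group. N2 has a positive formal charge and bears a methyl group. N1 has a negative formal charge and bears an acetyl group, whose carbonyl carbon is bonded directly to N1.

What does the right-hand molecule bear? It holds one carbon-carbon double bond, between C4 and C6. C4 is a terminal methylene carbon with two hydrogens. C6 has one hydrogen and an oxygen atom, and that oxygen links C6 to an acetyl group, which makes an ester. This molecule carries no formal charge.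

Which atoms meet? C8 of the left-hand molecule meets C4 of the right-hand one, and N1 meets C6. The two ends of the chain C8, N2, N1 thus bond to the two ends of the double bond.

Which bonds change? Two bonds form: C8-C4 forms and N1-C6 forms. C8-N2 drops to a single bond, and C4-C6 drops to a single bond. Neither of these two breaks, and both remain in the product.

What does the product look like? It has a five-membered ring. Its ring atoms run C6, N1, N2, C8, C4 and back to C6. Both nitrogens are drawn neutral. N1 still bears its acetyl group and N2 its methyl group. C6 still bears its hydrogen and the ester oxygen, and it is now a stereocentre, drawn with one definite configuration. C8 and C4 are plain ring methylene groups.

What stands at the four atoms that take up new bonds? C8 and C4 bear only hydrogens as substituents. N1 bears the acetyl group, and C6 bears the ester oxygen. The methyl group stands on N2, the atom between N1 and C8.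

Which saddle point joins these two ends? It has the endo shape. Where on the path does it lie, and where does that place this step among its like?

Energies are electronic, at B3LYP-D3(BJ)/def2-SVP in the gas phase, counted from the complex of the two partners; how far a bond has come means the share made of its change in Wiberg bond order between the path's two ends. 12.4 kcal/mol is the barrier, -37.8 kcal/mol the reaction energy. The saddle point has C8-C4 at 2.18 Å (bond order 0.38) and N1-C6 at 2.30 Å (bond order 0.26). On the mean the two forming bonds have come 31% of their way at the saddle point; the 120 steps of its class computed alike show a median of 31%, eight of ten between 27% and 34%: this step lies inside that span. Up to a reaction energy of -37.5 kcal/mol, their median, these steps make up the more downhill half, with saddle points at a median of 31%; the other half at 32%: within a point of each other: in this class the two halves do not part; this step is of the more downhill half. Beside two other classes computed alike, from the most downhill on, each with its median reaction energy and the median of how far the bonds have come at its saddle points: this step's class, 120 steps: -37.5 kcal/mol, 31%; a [3,3]-sigmatropic rearrangement of an allylic imidate to an amide (the Overman type), 90 steps: -19.1 kcal/mol, 45%; an electrocyclic ring opening of a cyclobutene, 210 steps: -9.5 kcal/mol, 45%. On a next step of this step's class allow for 4 points to either side of the class's median: eight of ten or more of its steps lie within that.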